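What has to be known before anyone quotes a barrier? Start with what is drawn: `CC(C)/[CH:9]=[S+:5]/[O-:4].CO[C:8](C)=[CH2:3]>>CO[C@:8]1(C)[O:4][S:5][C@@H:9](C(C)C)[CH2:3]1`. C9 carries an isopropyl group and one hydrogen and is doubly bonded to S5, and S5 carries O4. On the alkene, C8 carries a methoxy group and a methyl group, and C3 is a methylene end. In the product, C9-C3 and O4-C8 are new bonds, and O4, S5, C9, C3 and C8 make up a five-membered ring. The step drawn here, read from left to right, is a 1,3-dipolar cycloaddition of a sulfine (a thiocarbonyl oxide) to an alkene. This sulfine has two forms, and this step starts from the one with the larger group on carbon across from the oxygen; its barrier and reaction energy count from that form alone. The transition state is endo, with methyl as the reference group on the alkene, and its reacting atoms form a ring of five atoms.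

So there is one saddle point. Is there one number for it? How high is it in electronic energy, and does that figure survive once vibrations and temperature are counted? Does it survive a change of level?

A figure is worth nothing until its terms are stated: the level is ωB97M-V/def2-TZVP//B3LYP-D3(BJ)/def2-SVP in the gas phase, the energies are given in electronic energy and a barrier is counted from the separated molecules, unless something else is named. On that footing the saddle point of this step carries a 17.0 kcal/mol barrier above the separated molecules, in electronic energy at ωB97M-V/def2-TZVP//B3LYP-D3(BJ)/def2-SVP in the gas phase.

What do the vibrations contribute? The zero-point energy comes in with an 18.3 kcal/mol barrier above the separated molecules, in electronic energy with zero-point energy at ωB97M-V/def2-TZVP//B3LYP-D3(BJ)/def2-SVP in the gas phase. Enthalpy is the next kind to check, and the calculation reaches a 17.8 kcal/mol barrier above the separated molecules, in enthalpy at ωB97M-V/def2-TZVP//B3LYP-D3(BJ)/def2-SVP in the gas phase. How far does that stand from the electronic figure? Going from electronic energy to enthalpy at B3LYP-D3(BJ)/def2-SVP in the gas phase moves the barrier, counted from the separated molecules, by 0.8 kcal/mol: the two values count as about the same.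

And the free energy, the kind so often quoted as the barrier? Here the step carries a 31.0 kcal/mol barrier above the separated molecules, in free energy (harmonic, 1 atm) at ωB97M-V/def2-TZVP//B3LYP-D3(BJ)/def2-SVP in the gas phase. Going from electronic energy to free energy (harmonic, 1 atm) at B3LYP-D3(BJ)/def2-SVP in the gas phase raises the barrier, counted from the separated molecules, by 14.0 kcal/mol.

That figure still treats every vibration as harmonic, and a sceptic asks what changes with another treatment. The treatment of low modes after Grimme gives each vibration an entropy between that of a harmonic oscillator and that of a free rotor, closer to the rotor the softer the vibration, while zero-point energy and enthalpy stay harmonic. With that treatment the step carries a 31.8 kcal/mol barrier above the separated molecules, in free energy (low modes after Grimme, 1 atm) at ωB97M-V/def2-TZVP//B3LYP-D3(BJ)/def2-SVP in the gas phase.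

The standard state is one more choice to pin down. The harmonic treatment then comes to a 29.1 kcal/mol barrier above the separated molecules, in free energy (harmonic, 1 M) at ωB97M-V/def2-TZVP//B3LYP-D3(BJ)/def2-SVP in the gas phase. The treatment of low modes comes to a 29.9 kcal/mol barrier above the separated molecules, in free energy (low modes after Grimme, 1 M) at ωB97M-V/def2-TZVP//B3LYP-D3(BJ)/def2-SVP in the gas phase.

The level of theory is a choice as well, so what do the other levels report? Level after level on the same structures (the saddle point and the minima on both sides, from B3LYP-D3(BJ)/def2-SVP), the barrier in electronic energy above the separated molecules in the gas phase reads 6.0 kcal/mol at B3LYP-D3(BJ)/def2-SVP, 10.1 kcal/mol at M06-2X/6-311+G(d,p), 9.2 kcal/mol at M06-2X/6-31G(d) and 17.0 kcal/mol at ωB97M-V/def2-TZVP. And how far does each of the two M06-2X figures stand from the level that made the geometry? Set against B3LYP-D3(BJ)/def2-SVP, M06-2X/6-311+G(d,p)//B3LYP-D3(BJ)/def2-SVP raises the barrier, counted from the separated molecules, by 4.1 kcal/mol; both barriers are in electronic energy in the gas phase. Set against B3LYP-D3(BJ)/def2-SVP, M06-2X/6-31G(d)//B3LYP-D3(BJ)/def2-SVP raises the barrier, counted from the separated molecules, by 3.2 kcal/mol; both barriers are in electronic energy in the gas phase.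

Where does the step lead, once the ring is closed? The path shows a reaction energy of -41.0 kcal/mol between the minima at the two ends of the path, in electronic energy at B3LYP-D3(BJ)/def2-SVP in the gas phase. The step ends with a reaction energy of -36.7 kcal/mol between the minima at the two ends of the path, in electronic energy at ωB97M-V/def2-TZVP//B3LYP-D3(BJ)/def2-SVP in the gas phase.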